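The bond to be made and the bond to be broken stand in the labelled reaction `CO[C:7]([O:6][CH2:1][C:3](c1ccc(C#N)cc1)=[CH2:8])=[S:2]>>CO[C:7](=[O:6])[S:2][CH2:8][C:3](c1ccc(C#N)cc1)=[CH2:1]`: S2-C8 forms and O6-C1 breaks. As drawn, from left to right, this step is a concerted [3,3] rearrangement of an O-allylic thiono compound to the S-allylic thiolo compound. The reactant `[CH2:8]=[C:3]([CH2:1][O:6][C:7](=[S:2])OC)c1ccc(C#N)cc1` carries three heteroatoms on one carbon, C7: the sulfur S2 by a double bond, the oxygen O6 by a single bond, and the oxygen of a methoxy group by a single bond. O6 is bonded to the methylene carbon C1, and C1 to C3. C3 is an alkene carbon with a double bond to the terminal methylene carbon C8; its third bond goes to a benzene ring that has a cyano group in the para position. The chain of reacting atoms runs S2, C7, O6, C1, C3, C8, with a double bond at each end of it, and S2 and C8 are its two terminal atoms. At the saddle point these reacting atoms form a ring of six atoms, in the chair shape. In the product `[CH2:1]=[C:3]([CH2:8][S:2][C:7](=[O:6])OC)c1ccc(C#N)cc1`, S2 bears C7 and C8 by single bonds. C7-O6 rises to a double bond and S2-C7 drops to a single bond, which makes O6 a carbonyl oxygen on C7. C1-C3 rises to a double bond and C3-C8 drops to a single bond: C1 is now the terminal methylene carbon, and C8 is the methylene carbon between S2 and C3. The geometries come from B3LYP-D3(BJ)/def2-SVP; the barriers, electronic energies in the gas phase, count from the reactant at its lowest located minimum. -1.3 kcal/mol: by so much this step's barrier moves from B3LYP/def2-SVP, 27.7 kcal/mol, to B3LYP-D3(BJ)/def2-SVP, 26.4 kcal/mol. Its class, 201 steps computed alike, has a median of -2.2 kcal/mol for that change, with eight of ten from -3.5 kcal/mol to -1.0 kcal/mol: this step lies inside that span. Take the barrier at B3LYP/def2-SVP of a next step computed alike and add the median of its class; the barrier at B3LYP-D3(BJ)/def2-SVP should lie within 1.3 kcal/mol of that: of the steps counted, eight of ten or more bear that out. 1.3 kcal/mol is this step's miss with nothing added, 0.9 kcal/mol its miss with the median added (27.7 kcal/mol gives 25.5 kcal/mol, against 26.4 kcal/mol at B3LYP-D3(BJ)/def2-SVP); the second is within the allowance. None of the 201 steps counted is this step.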